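A: Take the groups first, in `CC(C)[C:3]([CH2:4][O:5][CH:9]=[CH2:8])=[CH2:6]>>CC(C)[C:3](=[CH2:4])[CH2:6][CH2:8][CH:9]=[O:5]`. C3 carries an isopropyl group and two further carbons: the methylene C6, joined to it by a double bond, and the methylene C4, joined to it by a single bond.

B: And what sits next to C4?

A: C4 is bonded to O5, and O5 is bonded to C9, which carries one hydrogen and the double bond to the terminal methylene C8. So the reactant is an ether with a chain of six heavy atoms: C6, C3, C4, O5, C9, C8. Both ends of that chain, C6 and C8, are methylene carbons of double bonds.

B: Is there a ring as drawn?

A: None on either side. Both the reactant and the product are open chains.

B: What does the product demand of those six atoms?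

A: In the product C6 is bonded to C8, and O5 is a carbonyl oxygen on C9, so C9 has become an aldehyde carbon. C8-C6 forms and O5-C4 breaks. O5 starts with the two carbon neighbours C4 and C9 and ends with C9 alone.

B: And the double bonds?

A: Each one shifts along the chain by one position. C9-O5 rises to a double bond and C8-C9 drops to a single bond at the oxygen end. C4-C3 rises to a double bond and C3-C6 drops to a single bond at the other end. C4 ends as the terminal methylene on C3, and C6 ends as a methylene inside the chain.

B: Which atoms stay out of it?

A: The isopropyl group stays on C3, and none of its bonds changes.

B: What shape do the reacting atoms take at the saddle point?

A: At the transition state the reacting atoms form a ring of six atoms, a boat, and the bond that forms and the bond that breaks both belong to it.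

B: How high is the barrier for this step?

A: No structure was relaxed in a solvent: each number there rests on single points at the gas-phase geometries and is set against the gas phase; energies are electronic, at B3LYP-D3(BJ)/def2-SVP, the barrier counted from the minimum at the reactant end of the path; 0.5 kcal/mol or less counts as about the same. The calculation gives a barrier of 32.1 kcal/mol in the gas phase. In acetonitrile the conductor-like model lowers the barrier by 1.5 kcal/mol and SMD lowers it by 1.4 kcal/mol. In toluene the conductor-like model lowers the barrier by 0.8 kcal/mol and SMD lowers it by 1.0 kcal/mol. In the conductor-like model the barrier comes out 0.7 kcal/mol lower in acetonitrile than in toluene. Charges are IAO charges.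

B: The labelled atoms as drawn are the chain C6, C3, C4, O5, C9 and C8, and at them C8-C6 forms, O5-C4 breaks, C9-O5 and C4-C3 rise to double bonds, and C8-C9 and C3-C6 drop to single bonds.

A: At the transition state the labelled atoms bear about as much charge, signs aside, as at the reactant end of the path. In every 100 steps computed alike whose labelled atoms bear about as much charge, signs aside, at the transition state, acetonitrile in the conductor-like model lowers the barrier in 51, raises it in 16 and leaves it about the same in 33: this step belongs to the 51 with the lower barrier; in SMD acetonitrile lowers this step's barrier.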